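In `C[C:9]1=[CH:8][CH2:6][S:4](=O)(=O)[CH2:2][CH:7]=[C:10]1c1cccc(F)c1>>C/[C:9]([CH:8]=[CH2:6])=[C:10](\c1cccc(F)c1)[CH:7]=[CH2:2].O=[S:4]=O`, the bonds that have to be broken are C6-S4 and C2-S4.

As drawn, from left to right, this step is a cheletropic loss of sulfur dioxide from a 2,7-dihydrothiepine 1,1-dioxide to a hexa-1,3,5-triene whose middle double bond is cis along the chain. In the triene that forms, the chain runs cis through the middle double bond, so the two other groups on that bond, one of them a methyl group, stand cis to each other; whether the bond is labelled E or Z depends only on the priority ranks of its groups.

The reactant is a seven-membered ring of six carbons and one sulfur. The sulfur, S4, carries two doubly bonded oxygens and is joined to the methylene carbons C6 and C2. C6 is bonded to C8, and C2 is bonded to C7; C8 and C7 each carry one hydrogen. In the reactant, C8 is double-bonded to C9 and C7 is double-bonded to C10, while a single bond joins C9 to C10. C9 bears the methyl group. C10 bears a phenyl ring with a fluorine at its meta position.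

The product side holds two separate molecules. One is sulfur dioxide, made up of S4 and its two oxygens, with S4 bonded to neither C6 nor C2. The other is the open-chain triene, whose six chain carbons run C6, C8, C9, C10, C7, C2, with C6 and C2 as its methylene ends. The ring is gone. No pair of atoms is bonded on the product side that was unbonded in the reactant. C6-C8 rises to a double bond, C9-C10 rises to a double bond, and C7-C2 rises to a double bond. C8-C9 drops to a single bond, and C10-C7 drops to a single bond.

Reaction energies are differences between the separate, relaxed molecules of the two sides; all energies are electronic energies in the gas phase; only the level of the energy changes: the geometries are those of B3LYP-D3(BJ)/def2-SVP. The reaction energy of this step is 16.5 kcal/mol at B3LYP-D3(BJ)/def2-SVP, 19.7 kcal/mol at B3LYP-D3(BJ)/def2-TZVP: a shift of +3.2 kcal/mol. Among the 137 steps counted for this class, the median shift is +3.2 kcal/mol and eight of ten fall between +1.7 kcal/mol and +3.9 kcal/mol; among those counted, this step lies inside that span. For a further step of this class, add 3.2 kcal/mol to its reaction energy at B3LYP-D3(BJ)/def2-SVP to estimate the one at B3LYP-D3(BJ)/def2-TZVP, give or take 1.5 kcal/mol, that span's farthest reach from its median; what the margin covers is the shift's spread among the counted steps, not the error of either level. Worked on this step, 16.5 kcal/mol plus 3.2 kcal/mol makes 19.7 kcal/mol: the value at B3LYP-D3(BJ)/def2-TZVP, to the tenth.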